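`COC(OC)c1ccc[c:7]([N:6]=[N+:8]=[N-:5])[n:3]1`

The question is what the barrier of this ring closure comes to and how its number changes with the way it is counted. The azide group sits on C7 through N6, with N8 in the middle of its chain and N5 at the open end; C7 is bonded to the ring nitrogen N3, and the carbon on the other side of N3 carries the dimethoxymethyl group. As drawn, the step is `COC(OC)c1ccc[c:7]([N:6]=[N+:8]=[N-:5])[n:3]1>>COC(OC)c1ccc[c:7]2[n:6][n:8][n:5][n:3]12`. The new bond is N3-N5, so a five-membered ring closes over C7, N6, N8, N5 and N3. As drawn, from left to right, this step is an azide-tetrazole ring closure.

From the structures one would expect the azide to rotate toward N3 and to bend its chain. The forecaster reasoned that this bending and the lost delocalization of the azide would be the main cost of the transition state. It reasoned that the lone pair on N3 should act as the nucleophile, and that the dimethoxymethyl group should reduce its availability. The forecaster expected a mild penalty on the closed form from the same group, and it thought both effects would slightly raise the barrier. The forecaster expected a barrier typical of a thermally accessible process. It reasoned that the new ring and the new sigma bond should outweigh the lost delocalization, so the closure should stay moderately downhill.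

The level is ωB97M-V/def2-TZVP//B3LYP-D3(BJ)/def2-SVP in the gas phase, the energies are given in electronic energy and a barrier is counted from the reactant at its lowest located minimum, unless something else is named. The calculation gives a 19.8 kcal/mol barrier in electronic energy above the reactant at its lowest located minimum at ωB97M-V/def2-TZVP//B3LYP-D3(BJ)/def2-SVP in the gas phase. The blind forecast of 24.0 kcal/mol for the barrier in electronic energy above the reactant at its lowest located minimum at ωB97M-V/def2-TZVP//B3LYP-D3(BJ)/def2-SVP in the gas phase came out 4.2 kcal/mol too high.

The count may also start from the minimum at the reactant end of the path. That zero carries a 19.8 kcal/mol barrier in electronic energy above the minimum at the reactant end of the path at ωB97M-V/def2-TZVP//B3LYP-D3(BJ)/def2-SVP in the gas phase.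

The same geometries can then go through other levels. The barrier in electronic energy above the reactant at its lowest located minimum in the gas phase, always with the saddle point and the minima on both sides as optimised at B3LYP-D3(BJ)/def2-SVP, comes to 20.1 kcal/mol at B3LYP-D3(BJ)/def2-SVP, 20.2 kcal/mol at B3LYP-D3(BJ)/def2-TZVP, 23.2 kcal/mol at M06-2X/def2-TZVP, 21.6 kcal/mol at ωB97X-D/def2-TZVP and 19.8 kcal/mol at ωB97M-V/def2-TZVP. Each of these can be set against the level of the geometry, beginning with a change of basis set alone. With B3LYP-D3(BJ)/def2-SVP as the reference, B3LYP-D3(BJ)/def2-TZVP//B3LYP-D3(BJ)/def2-SVP moves the barrier, counted from the reactant at its lowest located minimum, by no more than 0.1 kcal/mol, in electronic energy in the gas phase: the two values count as about the same. Then comes a change of functional as well: with B3LYP-D3(BJ)/def2-SVP as the reference, M06-2X/def2-TZVP//B3LYP-D3(BJ)/def2-SVP gives a barrier, counted from the reactant at its lowest located minimum, that is 3.1 kcal/mol higher, in electronic energy in the gas phase. With B3LYP-D3(BJ)/def2-SVP as the reference, ωB97X-D/def2-TZVP//B3LYP-D3(BJ)/def2-SVP gives a barrier, counted from the reactant at its lowest located minimum, that is 1.5 kcal/mol higher, in electronic energy in the gas phase.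

Continuum solvent comes last. The barrier, counted from the reactant at its lowest located minimum, falls by 1.4 kcal/mol on the way from the gas phase into a conductor-like polarizable continuum model of acetonitrile, at B3LYP-D3(BJ)/def2-SVP, in electronic energy, and the barrier, counted from the reactant at its lowest located minimum, falls by 2.3 kcal/mol on the way from the gas phase into the SMD (solvation model based on density) continuum model of acetonitrile, at B3LYP-D3(BJ)/def2-SVP, in electronic energy. The other solvent comes next. The barrier, counted from the reactant at its lowest located minimum, moves by 0.7 kcal/mol on the way from the gas phase into a conductor-like polarizable continuum model of toluene, at B3LYP-D3(BJ)/def2-SVP, in electronic energy: the two values count as about the same, and the barrier, counted from the reactant at its lowest located minimum, falls by 1.5 kcal/mol on the way from the gas phase into the SMD (solvation model based on density) continuum model of toluene, at B3LYP-D3(BJ)/def2-SVP, in electronic energy.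

The step leads to the fused ring. The path has a reaction energy that comes to -3.8 kcal/mol in electronic energy between the minima at the two ends of the path at ωB97M-V/def2-TZVP//B3LYP-D3(BJ)/def2-SVP in the gas phase. The geometry's own level has a reaction energy that comes to 1.5 kcal/mol in electronic energy between the minima at the two ends of the path at B3LYP-D3(BJ)/def2-SVP in the gas phase. The closure has a reaction energy that comes to -3.8 kcal/mol in electronic energy between the reactant and the product, each at its lowest located minimum at ωB97M-V/def2-TZVP//B3LYP-D3(BJ)/def2-SVP in the gas phase. The blind forecast of -4.0 kcal/mol for the reaction energy in electronic energy between the reactant and the product, each at its lowest located minimum at ωB97M-V/def2-TZVP//B3LYP-D3(BJ)/def2-SVP in the gas phase came out 0.2 kcal/mol too low, which counts as a hit.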